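Bonds to make and break in `CO[C:6]1=[CH:3][CH2:8][S:5](=O)(=O)[CH2:1][CH:7]=[CH:4]1>>CO/[C:6]([CH:3]=[CH2:8])=[CH:4]/[CH:7]=[CH2:1].O=[S:5]=O`: C8-S5 and C1-S5 break, and no new bond has to be made between atoms that start apart. The step drawn here, read from left to right, is a cheletropic loss of sulfur dioxide from a 2,7-dihydrothiepine 1,1-dioxide to a hexa-1,3,5-triene whose middle double bond is cis along the chain. The reactant `CO[C:6]1=[CH:3][CH2:8][S:5](=O)(=O)[CH2:1][CH:7]=[CH:4]1` is a seven-membered ring; read round it, that gives S5, C1, C7, C4, C6, C3, C8 and back to S5. S5 bears two oxygens, each by a double bond, and its two ring neighbours C1 and C8 are methylene carbons. The ring has two double bonds, C7-C4 and C3-C6, with the single bond C4-C6 between them. C6 carries the methoxy group, and C3, C4 and C7 each bear one hydrogen. Breaking C8-S5 and C1-S5 frees S5 with both its oxygens as `O=S=O`. C8-C3 rises to a double bond, C6-C4 rises to a double bond and C7-C1 rises to a double bond. C3-C6 drops to a single bond and C4-C7 drops to a single bond. The product `[CH2:1]=[CH:7]/[CH:4]=[C:6](\[CH:3]=[CH2:8])OC` is an open chain of six carbons: C1 and C8 are its methylene ends, each now bonded to no sulfur, and C6 bears the methoxy group on the middle double bond. The two barriers told here count from the reactant at its lowest located minimum; in this class one molecule passes through the saddle point; all at B3LYP-D3(BJ)/def2-SVP, geometries and harmonic frequencies too, as an ideal gas at 298.15 K and 1 atm. The Gibbs free energy of activation is the electronic barrier plus the changes in zero-point energy and thermal enthalpy, plus the entropy term, which is minus the temperature times the change in entropy. In electronic energy the barrier is 19.6 kcal/mol, in free energy 16.0 kcal/mol: this step's correction comes to -3.6 kcal/mol. One molecule keeps its translation and nearly all its rotation: the entropy term alone comes to -1.5 kcal/mol. The class is counted over 109 steps: their median correction is -4.0 kcal/mol, and four in five of them fall between -4.7 kcal/mol and -3.1 kcal/mol; the step told here lies inside that range. An estimate for a further step of the class: its electronic barrier with 4.0 kcal/mol taken off, give or take 0.9 kcal/mol; at least four counted steps in five bear that out. What the median correction gives here, 15.6 kcal/mol, misses the computed 16.0 kcal/mol by 0.4 kcal/mol: inside the margin. On the same geometries the more reliable ωB97M-V/def2-TZVP gives this step an electronic barrier of 37.1 kcal/mol.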